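`C[C:4]([CH3:7])=[CH:6]/[C:3](C)=[N:9]/c1cccc(Cl)c1>>C[C:4](=[CH2:7])/[CH:6]=[C:3](/C)[NH:9]c1cccc(Cl)c1`

`CCC/[N:9]=[C:3](\C)[CH:6]=[C:4](C)[CH3:7]>>CCC[NH:9]/[C:3](C)=[CH:6]\[C:4](C)=[CH2:7]`

Each of the two reactions drawn here, read from left to right, is a [1,5] sigmatropic shift of hydrogen from a methyl group, cis to the imine carbon and facing the lone pair of nitrogen, to the nitrogen of a 1-azadiene, giving a dienamine.

One thing differs between the two structures: the group on N9, which gives the 3-chlorophenyl member and the propyl member their names. Each reactant's azadiene backbone is an open chain. N9 is double-bonded to C3, C3 carries a methyl group and a single bond to C6, and C6 is double-bonded to C4, which carries two methyl groups, one of them C7. In both members, H7-C7 breaks and H7-N9 forms. C7-C4 rises to a double bond, and so does C6-C3, while C4-C6 drops to a single bond and C3-N9 drops to a single bond. Note for later: the changed group sits directly on N9, an atom that gains a bond. In the 3-chlorophenyl member, N9 holds a carbon of the benzene ring, with the chlorine meta to that carbon. In the propyl member, N9 holds the end carbon of an unbranched chain. Each product is a dienamine with a terminal methylene at C7, and its N9 carries the former H7 beside the group.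

One set of geometries, from the gas phase, serves both media; a gap is called only where it is larger than 1.0 kcal/mol; for either member a barrier is the height above the reactant at its lowest located minimum; all barriers here are electronic energies from one level, B3LYP-D3(BJ)/def2-SVP.

In the gas phase one finds a barrier of 24.8 kcal/mol for the 3-chlorophenyl member and of 23.6 kcal/mol for the propyl member; the propyl member's is the lower by 1.2 kcal/mol.

In a conductor-like polarizable continuum model of acetonitrile, the 3-chlorophenyl member has a barrier of 25.2 kcal/mol and the propyl member one of 23.7 kcal/mol: the propyl member has the lower barrier, by 1.5 kcal/mol.

The change from the gas phase to the conductor-like model of acetonitrile moves the 3-chlorophenyl member's barrier by +0.4 kcal/mol and the propyl member's by +0.1 kcal/mol; the propyl member's barrier less the 3-chlorophenyl member's makes a gap of -1.2 kcal/mol before the change and of -1.5 kcal/mol after, a move of 0.3 kcal/mol.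

Over 188 counted pairs, made of 146 reactions of this class, a gap moves by 0.4 kcal/mol in the median where a barrier moves by 0.5 kcal/mol (sizes alone), and by 0.9 kcal/mol or less in eight pairs of ten; of the 106 pairs whose gap is called in the gas phase, the order in the conductor-like model of acetonitrile is the same in 99, the reverse in none and too close to call in 7; this pair is among those counted.

For a further pair of this class, the gap in the conductor-like model of acetonitrile is estimated as the gap in the gas phase, plus or minus 0.9 kcal/mol in eight cases of ten; against a gap's 0.4 kcal/mol, a barrier's own median move is 0.5 kcal/mol: more, but not twice as much; how true the continuum model is lies outside these numbers.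

Worked on this pair: a move of 0.3 kcal/mol, within the allowance of 0.9 kcal/mol; the order of the two holds, with the propyl member the lower in the gas phase as in the conductor-like model of acetonitrile.

How often such an estimate holds was counted on some computed cases of the class; for further cases it may hold less often.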